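`COc1ccc([CH:6]=[N+:3]=[N-:1])cc1.c1cc([C:4]#[CH:2])co1`

What is the barrier of this step, given that one saddle point can be quoted as several numbers?

The ring in which the bonds change holds five atoms, C6, N3 and N1 of the diazo compound and C4 and C2 of the alkyne, in the reaction `COc1ccc([CH:6]=[N+:3]=[N-:1])cc1.c1cc([C:4]#[CH:2])co1>>COc1ccc([C@H:6]2[N:3]=[N:1][CH:2]=[C:4]2c2ccoc2)cc1`. C6 carries the methoxyphenyl group and C4 carries the furan ring; these two carbons meet, and C6-C4 forms. The terminal nitrogen N1 meets the alkyne end C2, and N1-C2 forms. That makes two new bonds. C6-N3 is drawn double on the left and single on the right, and C4-C2 is drawn triple on the left and double on the right. As drawn, from left to right, this step is a 1,3-dipolar cycloaddition of a diazo compound to an alkyne.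

How high is the barrier in electronic energy? How far does it move with each further kind of energy? How far does it move with the level of theory on the same geometries?

As the reference, here the level is ωB97M-V/def2-TZVP//B3LYP-D3(BJ)/def2-SVP in the gas phase, energies are told in electronic energy and a barrier is measured from the separated molecules, save where something else is named. The calculation gives a barrier of 15.2 kcal/mol at ωB97M-V/def2-TZVP//B3LYP-D3(BJ)/def2-SVP in the gas phase, in electronic energy, above the separated molecules.

Now the kinds of energy, one at a time. With zero-point energy included, the step has a barrier of 16.0 kcal/mol at ωB97M-V/def2-TZVP//B3LYP-D3(BJ)/def2-SVP in the gas phase, in electronic energy with zero-point energy, above the separated molecules. The barrier, counted from the separated molecules, moves by 0.8 kcal/mol when electronic energy with zero-point energy takes the place of electronic energy at B3LYP-D3(BJ)/def2-SVP in the gas phase: the two values count as about the same.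

The enthalpy of activation is the enthalpy of the transition state minus that of the separated reactants, with the zero-point, thermal and pressure-volume terms included.

For this step the computed value is a barrier of 15.7 kcal/mol at ωB97M-V/def2-TZVP//B3LYP-D3(BJ)/def2-SVP in the gas phase, in enthalpy, above the separated molecules. The barrier, counted from the separated molecules, moves by 0.5 kcal/mol when enthalpy takes the place of electronic energy at B3LYP-D3(BJ)/def2-SVP in the gas phase: the two values count as about the same.

Free energy is the next kind, and here the step stands at a barrier of 28.4 kcal/mol at ωB97M-V/def2-TZVP//B3LYP-D3(BJ)/def2-SVP in the gas phase, in free energy (harmonic, 1 atm), above the separated molecules. Put as a shift, the barrier, counted from the separated molecules, rises by 13.2 kcal/mol when free energy (harmonic, 1 atm) takes the place of electronic energy at B3LYP-D3(BJ)/def2-SVP in the gas phase.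

The treatment of the low modes is a further choice, and it yields a barrier of 29.9 kcal/mol at ωB97M-V/def2-TZVP//B3LYP-D3(BJ)/def2-SVP in the gas phase, in free energy (low modes after Grimme, 1 atm), above the separated molecules. The matching shift is plain: the barrier, counted from the separated molecules, rises by 14.7 kcal/mol when free energy (low modes after Grimme, 1 atm) takes the place of electronic energy at B3LYP-D3(BJ)/def2-SVP in the gas phase.

The standard state is the last choice. For the harmonic treatment, the step now shows a barrier of 26.5 kcal/mol at ωB97M-V/def2-TZVP//B3LYP-D3(BJ)/def2-SVP in the gas phase, in free energy (harmonic, 1 M), above the separated molecules. In terms of the shift, the barrier, counted from the separated molecules, rises by 11.3 kcal/mol when free energy (harmonic, 1 M) takes the place of electronic energy at B3LYP-D3(BJ)/def2-SVP in the gas phase. For the treatment of the low modes, the corresponding entry is a barrier of 28.0 kcal/mol at ωB97M-V/def2-TZVP//B3LYP-D3(BJ)/def2-SVP in the gas phase, in free energy (low modes after Grimme, 1 M), above the separated molecules. Once again as a shift, the barrier, counted from the separated molecules, rises by 12.8 kcal/mol when free energy (low modes after Grimme, 1 M) takes the place of electronic energy at B3LYP-D3(BJ)/def2-SVP in the gas phase.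

The level of theory comes next, on unchanged geometries. Side by side, with the saddle point and the minima on both sides kept as optimised at B3LYP-D3(BJ)/def2-SVP, the barrier in electronic energy above the separated molecules in the gas phase comes to 11.7 kcal/mol at B3LYP-D3(BJ)/def2-SVP, 17.8 kcal/mol at M06-2X/def2-TZVP, 17.6 kcal/mol at ωB97X-D/def2-TZVP and 15.2 kcal/mol at ωB97M-V/def2-TZVP.

How far from the geometry's own level do the two remaining functionals stand? Set against B3LYP-D3(BJ)/def2-SVP, M06-2X/def2-TZVP//B3LYP-D3(BJ)/def2-SVP raises the barrier, counted from the separated molecules, by 6.1 kcal/mol; both barriers are in electronic energy in the gas phase. In the same comparison, set against B3LYP-D3(BJ)/def2-SVP, ωB97X-D/def2-TZVP//B3LYP-D3(BJ)/def2-SVP raises the barrier, counted from the separated molecules, by 5.9 kcal/mol; both barriers are in electronic energy in the gas phase.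

The step ends with a -47.9 kcal/mol reaction energy at ωB97M-V/def2-TZVP//B3LYP-D3(BJ)/def2-SVP in the gas phase, in electronic energy, between the minima at the two ends of the path. The geometry's own level gives a -43.3 kcal/mol reaction energy at B3LYP-D3(BJ)/def2-SVP in the gas phase, in electronic energy, between the minima at the two ends of the path.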